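`CC(C)c1cccc(-[c:8]2[n:5][s:7][c:6](=O)[o:2]2)c1`

Start with what hangs on the benzene ring. It carries two substituents, meta to each other: an isopropyl group and a five-membered heterocycle. The isopropyl group stands on no reacting atom, and it stays where it is on both sides of the arrow. The heterocycle is joined to the benzene ring through C8, so the aryl group is the one substituent on that carbon. C8 has two neighbours in its ring, N5 and O2. Going round from N5 comes S7, then C6, and C6 closes back to O2. C6 therefore stands between sulfur and oxygen, and it also bears the carbonyl oxygen outside the ring. The heterocycle holds two carbons, one nitrogen, one sulfur and one oxygen, and the reactant as drawn has no formal charges.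

The reaction as drawn is `CC(C)c1cccc(-[c:8]2[n:5][s:7][c:6](=O)[o:2]2)c1>>CC(C)c1cccc([C:8]#[N+:5][S-:7])c1.O=[C:6]=[O:2]`.

Read across the arrow, the heterocycle comes apart into two molecules. C6 leaves with O2 and its carbonyl oxygen as carbon dioxide. C8, N5 and S7 stay with the aryl group as a chain, in the order carbon, nitrogen, sulfur. Two bonds must break for that, C8-O2 and S7-C6, and no new bond forms between atoms that were apart in the ring. C8-N5 rises to a triple bond, and C6-O2 rises to a double bond. C6 then carries two carbon-oxygen double bonds. The organic product, a nitrile sulfide, is drawn with a plus charge on N5 and a minus charge on S7, and the aryl group is still on C8.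

No structure was relaxed in a solvent: each number there rests on single points at the gas-phase geometries and is set against the gas phase; energies are electronic, at B3LYP-D3(BJ)/def2-SVP, the barrier counted from the minimum at the reactant end of the path; 0.5 kcal/mol or less counts as about the same.

For this fragmentation the calculation finds a barrier of 33.4 kcal/mol in the gas phase.

The conductor-like model lowers the barrier by 1.3 kcal/mol in acetonitrile and lowers it by 0.6 kcal/mol in toluene.

SMD lowers the barrier by 1.6 kcal/mol in acetonitrile and lowers it by 1.0 kcal/mol in toluene.

The conductor-like model and SMD lie within 0.5 kcal/mol of each other in the barrier, for each solvent.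

By charge is meant the IAO charge.

The labelled atoms are C8, N5, S7, C6 and O2 of the ring as drawn in the reactant: C8-O2 and S7-C6 break, C8-N5 rises to a triple bond and C6-O2 rises to a double bond.

At the transition state the labelled atoms bear 0.19 e less charge, signs aside, than at the reactant end of the path.

In every 100 steps computed alike whose labelled atoms bear over 0.10 e less charge, signs aside, at the transition state, acetonitrile in the conductor-like model lowers the barrier in 31, raises it in 34 and leaves it about the same in 35: this step belongs to the 31 with the lower barrier; in SMD acetonitrile lowers this step's barrier. B3LYP-D3(BJ)/def2-SVP puts this step's gas-phase barrier too low: on the same geometries ωB97M-V/def2-TZVP gives 40.8 kcal/mol.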